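On the board we have `CC(C)/[C:4](C)=[S+:6]/[O-:5].FC(F)(F)[C:3]#[C:9]C(F)(F)F>>CC(C)[C@:4]1(C)[S:6][O:5][C:9](C(F)(F)F)=[C:3]1C(F)(F)F`. C4 carries a methyl group and an isopropyl group and is doubly bonded to S6, which holds the formal plus charge. O5, bonded to S6, holds the formal minus charge. In the other molecule C3 and C9 are joined by a triple bond, and each carries a trifluoromethyl group.

As drawn, from left to right, this step is a 1,3-dipolar cycloaddition of a sulfine (a thiocarbonyl oxide) to an alkyne.

Comparing the two sides, we see that C4-C3 and O5-C9 are new bonds, and the product holds a ring of five atoms. C4-S6 drops to a single bond, and C3-C9 goes from a triple to a double bond.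

What should we make of this before any energy goes up? The forecaster reasoned that the methyl and isopropyl groups on C4 would push electron density into the sulfine. It thought the two trifluoromethyl groups would pull density out of the alkyne and lower its empty orbital. That pairing should favour the interaction. Against it, the isopropyl group would have to approach the trifluoromethyl group on C3, and the alkyne should be less polarisable than an alkene partner. For the overall energy, the forecaster reasoned that the carbon-sulfur pi bond would be weak and easily given up. It thought one alkyne pi bond would be traded for two strong single bonds. A ring with a weak sulfur-oxygen bond and a quaternary carbon should cost something in return. The forecaster concluded that the balance would still favour the product.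

What follows is electronic energy at ωB97M-V/def2-TZVP on geometries from B3LYP-D3(BJ)/def2-SVP in the gas phase wherever nothing else is named, with each barrier counted from the separated molecules.

The saddle point stands at a barrier of 15.2 kcal/mol in electronic energy above the separated molecules at ωB97M-V/def2-TZVP//B3LYP-D3(BJ)/def2-SVP in the gas phase. The blind forecast of 15.0 kcal/mol for the barrier in electronic energy above the separated molecules at ωB97M-V/def2-TZVP//B3LYP-D3(BJ)/def2-SVP in the gas phase came out 0.2 kcal/mol too low, which counts as a hit.

Now we walk through the kinds of energy. Zero-point energy gives us a barrier of 16.2 kcal/mol in electronic energy with zero-point energy above the separated molecules at ωB97M-V/def2-TZVP//B3LYP-D3(BJ)/def2-SVP in the gas phase. For enthalpy we write a barrier of 15.6 kcal/mol in enthalpy above the separated molecules at ωB97M-V/def2-TZVP//B3LYP-D3(BJ)/def2-SVP in the gas phase. The next line on the board is a barrier of 30.9 kcal/mol in free energy (harmonic, 1 atm) above the separated molecules at ωB97M-V/def2-TZVP//B3LYP-D3(BJ)/def2-SVP in the gas phase. Beneath it we put a barrier of 30.8 kcal/mol in free energy (low modes after Grimme, 1 atm) above the separated molecules at ωB97M-V/def2-TZVP//B3LYP-D3(BJ)/def2-SVP in the gas phase.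

The standard state of a free energy for dissolved species is the fixed concentration, taken as unit molarity, to which every molecule is referred, where the gas convention refers it to a fixed pressure.

On that footing we have a barrier of 29.0 kcal/mol in free energy (harmonic, 1 M) above the separated molecules at ωB97M-V/def2-TZVP//B3LYP-D3(BJ)/def2-SVP in the gas phase. Beside it goes a barrier of 28.9 kcal/mol in free energy (low modes after Grimme, 1 M) above the separated molecules at ωB97M-V/def2-TZVP//B3LYP-D3(BJ)/def2-SVP in the gas phase.

Let us keep the structures and change the method. On the geometries optimised at B3LYP-D3(BJ)/def2-SVP, the saddle point's and those of the minima on both sides, the barrier in electronic energy above the separated molecules in the gas phase comes to 4.6 kcal/mol at B3LYP-D3(BJ)/def2-SVP, 12.8 kcal/mol at ωB97X-D/6-311+G(d,p), 20.1 kcal/mol at ωB97X-D/def2-TZVP and 15.2 kcal/mol at ωB97M-V/def2-TZVP. Set against the geometry's own level, in electronic energy in the gas phase, the change from B3LYP-D3(BJ)/def2-SVP to ωB97X-D/6-311+G(d,p)//B3LYP-D3(BJ)/def2-SVP raises the barrier, counted from the separated molecules, by 8.2 kcal/mol. Likewise, in electronic energy in the gas phase, the change from B3LYP-D3(BJ)/def2-SVP to ωB97X-D/def2-TZVP//B3LYP-D3(BJ)/def2-SVP raises the barrier, counted from the separated molecules, by 15.5 kcal/mol.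

Where does the step lead? The path closes with a reaction energy in electronic energy between the minima at the two ends of the path at ωB97M-V/def2-TZVP//B3LYP-D3(BJ)/def2-SVP in the gas phase that comes to -49.6 kcal/mol. Its ends also carry a reaction energy in electronic energy between the minima at the two ends of the path at B3LYP-D3(BJ)/def2-SVP in the gas phase that comes to -57.4 kcal/mol. We also write down a reaction energy in electronic energy between the separate, relaxed molecules of the two sides at ωB97M-V/def2-TZVP//B3LYP-D3(BJ)/def2-SVP in the gas phase that comes to -55.3 kcal/mol. The blind forecast of -38.0 kcal/mol for the reaction energy in electronic energy between the separate, relaxed molecules of the two sides at ωB97M-V/def2-TZVP//B3LYP-D3(BJ)/def2-SVP in the gas phase came out 17.3 kcal/mol too high.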